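`O=[c:3]1[o:5][c:9](-c2ccccc2)[n:6][n:8]1-c1ccc(Cl)cc1`

Around the reacting ring atoms of the starting material, a phenyl group sits on C9 and a para-chlorophenyl group on N8, while C3 carries a carbonyl oxygen: `O=[c:3]1[o:5][c:9](-c2ccccc2)[n:6][n:8]1-c1ccc(Cl)cc1>>O=[C:3]=[O:5].Clc1ccc([N-:8][N+:6]#[C:9]c2ccccc2)cc1`. As drawn, from left to right, this step is a loss of carbon dioxide from a 1,3,4-oxadiazol-2(3H)-one to a nitrile imine.

The starting material is a five-membered ring with its atoms in the order C3, O5, C9, N6, N8, closing back onto C3. C3 and C9 are the two ring carbons. N6 carries no substituent and is double-bonded to C9, and O5 is joined to C9 and C3 by single bonds. The starting material bears no formal charge.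

Two bonds break: C9-O5 and N8-C3. These two cuts open the ring at two places and split it into two molecules. One is carbon dioxide, built from C3, O5 and the carbonyl oxygen, and in it C3-O5 rises to a double bond. The other is the nitrile imine, a chain of N8, N6 and C9 with the para-chlorophenyl group at one end and the phenyl group at the other. C9-N6, a double bond in the ring, is drawn as a triple bond in this product. The drawing puts a formal negative charge on N8 and a formal positive charge on N6.

One level serves throughout, B3LYP-D3(BJ)/def2-SVP, and the energies are electronic; each barrier stands above the reactant at its lowest located minimum; the geometries are those optimised in the gas phase, and a solvent model enters by single-point energies on them. From the gas phase to a conductor-like polarizable continuum model of acetonitrile this step's barrier goes from 53.4 kcal/mol to 50.6 kcal/mol: the change of medium shifts the barrier by -2.8 kcal/mol. With 111 steps of this class counted, eight of ten shifts lie from -5.4 kcal/mol to -2.7 kcal/mol, around a median of -4.0 kcal/mol; this step, itself counted, lies within that span. If a further step of this class is in question, the barrier in the conductor-like model of acetonitrile is estimated as the one in the gas phase less 4.0 kcal/mol; the margin that goes with the estimate is 1.4 kcal/mol, the farthest that the span runs from its median; the margin is on the shift alone, not on how true the continuum model is. This step's barrier by the rule is 53.4 kcal/mol less 4.0 kcal/mol, which is 49.4 kcal/mol, and the calculation in the conductor-like model of acetonitrile has 50.6 kcal/mol, and that leaves 1.2 kcal/mol, inside the margin; with nothing taken off the gap would be 2.8 kcal/mol.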